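Start with what sits on the reacting atoms in `Cl[C:5]1=[CH:1][CH:2]=[CH:9]C1.c1coc([CH:7]=[O:3])n1>>Cl[C@@:5]12C[C@@H:9]([CH:2]=[CH:1]1)[O:3][C@H:7]2c1ncco1`. The left-hand molecule is a five-membered carbon ring with chlorine on C5. C5 is double-bonded to C1, C2 is double-bonded to C9, and C1 and C2 are joined by a single bond. A ring methylene links C9 back to C5. C5 carries no hydrogen, while C1, C2 and C9 carry one each. The partner is an aldehyde: C7 holds a hydrogen, the double bond to O3, and an oxazole ring attached through its carbon between oxygen and nitrogen.

Reading across the arrow, C5-C7 forms and C9-O3 forms. C1-C2 rises to a double bond, C5-C1 and C2-C9 each drop to a single bond, and C7-O3 drops to a single bond. In the product the ring methylene bridges C5 and C9, and the chlorine-bearing carbon sits next to the carbon holding the oxazole ring.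

The step drawn here, read from left to right, is a hetero-Diels-Alder reaction of a diene with a heterodienophile.

In the calculation the reacting atoms form a ring of six atoms at the transition state, and its shape is endo. How high is the barrier to reach it? How much does that number depend on the way the energy is worked out? Does a solvent model move it? And where does the step end?

For all that comes next, unless the sentence names something else, read every energy as electronic energy at ωB97M-V/def2-TZVP on geometries from B3LYP-D3(BJ)/def2-SVP in the gas phase and every barrier as measured from the separated molecules. For this saddle point the calculation gives a 17.4 kcal/mol barrier in electronic energy above the separated molecules at ωB97M-V/def2-TZVP//B3LYP-D3(BJ)/def2-SVP in the gas phase.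

Now keep the structures and change only the method used for the energy. Side by side, one set of structures, the saddle point and the minima on both sides as optimised at B3LYP-D3(BJ)/def2-SVP, gives a barrier in electronic energy above the separated molecules in the gas phase of 14.6 kcal/mol at B3LYP-D3(BJ)/def2-SVP, 18.4 kcal/mol at M06-2X/def2-TZVP, 11.4 kcal/mol at PBE0-D3(BJ)/def2-SVP, 14.7 kcal/mol at PBE0-D3(BJ)/def2-TZVP and 17.4 kcal/mol at ωB97M-V/def2-TZVP. Each method can then be set against the one that produced the structures. Starting with the first pairing, in electronic energy in the gas phase, the change from B3LYP-D3(BJ)/def2-SVP to M06-2X/def2-TZVP//B3LYP-D3(BJ)/def2-SVP raises the barrier, counted from the separated molecules, by 3.8 kcal/mol. For the next pairing, in electronic energy in the gas phase, the change from B3LYP-D3(BJ)/def2-SVP to PBE0-D3(BJ)/def2-SVP//B3LYP-D3(BJ)/def2-SVP lowers the barrier, counted from the separated molecules, by 3.2 kcal/mol. For the third pairing, in electronic energy in the gas phase, the change from B3LYP-D3(BJ)/def2-SVP to PBE0-D3(BJ)/def2-TZVP//B3LYP-D3(BJ)/def2-SVP moves the barrier, counted from the separated molecules, by 0.1 kcal/mol: the two values count as about the same.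

Next comes the solvent question. Taking the first setting, the barrier, counted from the separated molecules, moves by 0.3 kcal/mol on the way from the gas phase into a conductor-like polarizable continuum model of acetonitrile, at B3LYP-D3(BJ)/def2-SVP, in electronic energy: the two values count as about the same. With the second setting, the barrier, counted from the separated molecules, moves by 0.2 kcal/mol on the way from the gas phase into the SMD (solvation model based on density) continuum model of acetonitrile, at B3LYP-D3(BJ)/def2-SVP, in electronic energy: the two values count as about the same. For the last solvent setting, the barrier, counted from the separated molecules, moves by 0.1 kcal/mol on the way from the gas phase into a conductor-like polarizable continuum model of toluene, at B3LYP-D3(BJ)/def2-SVP, in electronic energy: the two values count as about the same.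

That leaves the end of the path. The step has a reaction energy of -0.4 kcal/mol in electronic energy between the minima at the two ends of the path at B3LYP-D3(BJ)/def2-SVP in the gas phase. The step shows a reaction energy of -6.6 kcal/mol in electronic energy between the minima at the two ends of the path at ωB97M-V/def2-TZVP//B3LYP-D3(BJ)/def2-SVP in the gas phase.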